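I look at the drawn structures: `O1[C@@]2([C@@]1(C)C[C@H](CC2(C)C)O[C@@H]1O[C@@H]([C@H]([C@H](O)[C@H]1O)O)CO)/[CH:4]=[CH:2]/C(C)=O.[CH:9]1[CH:3]=[CH:8]C[CH:6]=1>>O([C@@H]1O[C@@H]([C@@H](O)[C@@H]([C@H]1O)O)CO)[C@H]1CC([C@]2([C@](O2)(C1)C)[C@H:4]1[C@@H:8]2C[C@H:6]([C@@H:2]1C(=O)C)[CH:9]=[CH:3]2)(C)C`. I read the substrate. C2 and C4 share a double bond. C2 carries the acetyl group. C4 carries a carbon of the epoxide, and that carbon belongs to a six-membered carbocycle. The neighbouring ring carbon bears two methyl groups, and a sugar hangs from the far side of that carbocycle through a glycosidic oxygen. Now the cyclopentadiene, a five-membered ring. Its double bonds are C8-C3 and C9-C6, joined through C3-C9. In the product, C4-C8 forms and C2-C6 forms. C2-C4 drops to a single bond. C8-C3 and C9-C6 each drop to a single bond, and C3-C9 turns into a double bond. The methylene carbon of the diene ring bridges C8 and C6. I commit to that reading.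

The drawing shows a Diels-Alder reaction.

I turn to a forecast. The forecaster was given the drawings, the changing bonds, the method and what was asked, but no number. The forecaster reasoned that cyclopentadiene would pay little organisational penalty because its ends were locked in place. The forecaster argued that the acetyl group on C2 would lower the acceptor orbital of the alkene and polarise it. The largest acceptor coefficient should lie on C4. That should make C4-C8 the shorter of the two forming bonds at the saddle point. C2-C6 should be the longer one. The forecaster judged that the substituent on C4 would resist close approach and raise the barrier above that of a simple vinyl ketone. That substituent should also reduce the difference between the two lengths. The forecaster thought the epoxide oxygen would help the alkene a little by induction. The forecaster reasoned that weak dispersion contact from the glycoside would offset part of the increase in the barrier.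

Now the energy.

The source of both energies and geometries is a neural network potential, OrbMol v2. The potential approximates ωB97M-V with def2-TZVPD. A small network taught on similar steps at the potential's target DFT level corrected geometries and energies alike. Energies are gas-phase electronic energy, counted from the separate molecules.

I go to the height of the step. The computation finds an activation barrier of 22.5 kcal/mol. The blind guess of 13.0 kcal/mol for the barrier was 9.5 kcal/mol too low. The path was traced from a single initial conformer.

I weigh the two sides next. They differ by a -18.6 kcal/mol reaction energy, between the separated, relaxed molecules of the two sides.

Now the bonds, one group at a time. GFN2-xTB provided both the charges and the Wiberg bond orders. For the two new bonds, I read C4-C8 with a bond order of 0.37 in the transition structure and C2-C6 with a bond order of 0.25. For the alkene of the substrate, I read C2-C4 with a bond order of 1.45. The diene ring shows C8-C3 with a bond order of 1.44, C3-C9 with a bond order of 1.40 and C9-C6 with a bond order of 1.49.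

I want distances as well, and I take the product side as my yardstick. The optimised structures have C4-C8 measuring 1.57 Å at the path's product end and C2-C6 measuring 1.57 Å in the path's last minimum.

Now the same two bonds in the other picture. The saddle point shows C4-C8 at 2.14 Å. The guess of 2.14 Å for C4-C8 turned out right to the printed digit. Its partner comes next, with C2-C6 measuring 2.31 Å at the transition state. The forecast of 2.38 Å for C2-C6 proved 0.07 Å too long.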